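The bonds to be made and broken can be read off the labelled atoms of the reaction as drawn: `C[C:5](C)=[C:1](O)[C:9](=[O:4])[NH2:3]>>C[C:5](C)([C:1](O)=[C:9]=[O:4])[NH2:3]`. A class here gathers steps in which the same bonds change; in this step a carbon-nitrogen bond forms, a carbon-nitrogen bond breaks, a carbon-carbon single bond becomes a double bond and a carbon-carbon double bond becomes a single bond; its fellow members are steps that start from one molecule, from two public data sets, recomputed here. Of a structure only the changing bonds, and which of them have an atom in common, decide on membership; 9 non-hydrogen atoms is the largest member's size.

The reactant is a primary amide and an enol in one neutral molecule, with no formal charge on any atom. C9 is the amide carbonyl carbon, double-bonded to O4 and single-bonded to the amino nitrogen N3, which carries two hydrogens. C9 is also attached to C1. C1 carries a hydroxyl group and is double-bonded to C5, and C5 carries two methyl groups and no hydrogen. The chain of reacting atoms runs N3, C9, C1, C5, with O4 on C9. In this one step, C5-N3 forms and C9-N3 breaks. C1-C5 drops to a single bond, and C1-C9 rises to a double bond. The product, a ketene, is new in two places: C9 now holds double bonds to C1 and O4, and C5 now bears the amino group next to its two methyl groups. At the saddle point, C5, C1, C9 and N3 form a ring of four atoms, and O4 lies outside it.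

B3LYP-D3(BJ)/def2-SVP, gas phase, for energies, geometries and harmonic frequencies alike; in this class one molecule passes through the saddle point, and both barriers count from the minimum at the reactant end of the path. A barrier with zero-point energy is the electronic barrier plus the change in the energy that vibrations retain at absolute zero. This step's barrier is 68.1 kcal/mol in electronic energy and 66.4 kcal/mol with zero-point energy: a correction of -1.7 kcal/mol. Four in five of 165 counted steps of the class show a correction from -2.9 kcal/mol to -1.1 kcal/mol, median -1.8 kcal/mol; this step's correction lies inside that range. An estimate for a further step of the class: its electronic barrier with 1.8 kcal/mol taken off, give or take 1.1 kcal/mol; at least four counted steps in five bear that out. The rule's answer for this step is 66.3 kcal/mol, the calculated barrier 66.4 kcal/mol; they part by 0.1 kcal/mol: inside the margin.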